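Let us begin with what sits on the reacting atoms. In `[CH2-:7][N+:1]#[C:6]C`, C6 carries a methyl group and is triply bonded to N1, which bears a formal positive charge. N1 is bonded to C7, a methylene end with a formal negative charge. In `[CH:4]1=[CH:8]OCCC1`, C8 and C4 are the two ends of a ring double bond: C8 carries the ring oxygen and C4 carries a ring methylene group. That ring is six-membered. On the board we write the step as `C[C:6]#[N+:1][CH2-:7].C1CO[CH:8]=[CH:4]C1>>C[C:6]1=[N:1][CH2:7][C@@H:4]2CCCO[C@H:8]12`. The step drawn here, read from left to right, is a 1,3-dipolar cycloaddition of a nitrile ylide to an alkene. Two bonds form, C6-C8 and C7-C4, and C8-C4 drops to a single bond. The product has a five-membered ring fused to the six-membered one.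

What should the climb look like from the structures alone? The forecaster reasoned that C7 was the nucleophilic end of the dipole (probably a mistake, as in a simple nitrile ylide that end is usually the nitrile carbon, here C6) and that C4 was the electron-rich end of the alkene. On that basis it reasoned that pairing C7 with C4 would put like polarities together and lose polar stabilization. The forecaster judged the orbital match mediocre because the ring oxygen pushed electron density into the alkene. The forecaster concluded that the barrier should stand above that of an unsubstituted alkene. For the overall energy the forecaster reasoned that a carbon-carbon pi bond and one pi bond of the nitrilium unit would become two new sigma bonds. It reasoned that the charge separation of the ylide would be relieved too, and that the step should release energy.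

Now we fix our terms: energies are given in electronic energy at ωB97M-V/def2-TZVP//B3LYP-D3(BJ)/def2-SVP in the gas phase and a barrier is counted from the separated molecules, unless something else is named. The climb to the saddle point comes out as a 12.0 kcal/mol barrier in electronic energy above the separated molecules at ωB97M-V/def2-TZVP//B3LYP-D3(BJ)/def2-SVP in the gas phase. The blind forecast of 13.0 kcal/mol for the barrier in electronic energy above the separated molecules at ωB97M-V/def2-TZVP//B3LYP-D3(BJ)/def2-SVP in the gas phase proved 1.0 kcal/mol too high, which counts as a hit.

Next we ask where the count starts. Put the zero at the complex and we have a 16.3 kcal/mol barrier in electronic energy above the complex of the two partners at ωB97M-V/def2-TZVP//B3LYP-D3(BJ)/def2-SVP in the gas phase. Counted from the complex of the two partners the barrier in electronic energy at B3LYP-D3(BJ)/def2-SVP in the gas phase is 6.2 kcal/mol higher than counted from the separated molecules. Keep basis-set superposition in mind: with a double-zeta basis, partners that sit close use each other's basis functions, so the complex and the saddle point both come out a few kcal/mol too low relative to the separated molecules.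

Now we leave the geometries alone and change the method. With the saddle point and the minima on both sides kept as optimised at B3LYP-D3(BJ)/def2-SVP, the barrier in electronic energy above the separated molecules in the gas phase comes to 8.7 kcal/mol at B3LYP-D3(BJ)/def2-SVP, 9.2 kcal/mol at M06-2X/6-31G(d), 9.5 kcal/mol at PBE0-D3(BJ)/def2-TZVP, 10.9 kcal/mol at ωB97X-D/def2-SVP and 12.0 kcal/mol at ωB97M-V/def2-TZVP. Taking the shifts one at a time, going from B3LYP-D3(BJ)/def2-SVP to M06-2X/6-31G(d)//B3LYP-D3(BJ)/def2-SVP, in electronic energy in the gas phase, moves the barrier, counted from the separated molecules, by 0.5 kcal/mol: the two values count as about the same. In the same way, going from B3LYP-D3(BJ)/def2-SVP to PBE0-D3(BJ)/def2-TZVP//B3LYP-D3(BJ)/def2-SVP, in electronic energy in the gas phase, moves the barrier, counted from the separated molecules, by 0.8 kcal/mol: the two values count as about the same. Then, going from B3LYP-D3(BJ)/def2-SVP to ωB97X-D/def2-SVP//B3LYP-D3(BJ)/def2-SVP, in electronic energy in the gas phase, raises the barrier, counted from the separated molecules, by 2.2 kcal/mol.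

Last come the continuum media. The barrier, counted from the separated molecules, rises by 2.1 kcal/mol on the way from the gas phase into a conductor-like polarizable continuum model of acetonitrile, at B3LYP-D3(BJ)/def2-SVP, in electronic energy, and the barrier, counted from the separated molecules, rises by 2.7 kcal/mol on the way from the gas phase into the SMD (solvation model based on density) continuum model of acetonitrile, at B3LYP-D3(BJ)/def2-SVP, in electronic energy. The barrier, counted from the separated molecules, rises by 1.2 kcal/mol on the way from the gas phase into a conductor-like polarizable continuum model of toluene, at B3LYP-D3(BJ)/def2-SVP, in electronic energy, and the barrier, counted from the separated molecules, rises by 1.9 kcal/mol on the way from the gas phase into the SMD (solvation model based on density) continuum model of toluene, at B3LYP-D3(BJ)/def2-SVP, in electronic energy.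

Where does the step lead? The path shows a -69.5 kcal/mol reaction energy in electronic energy between the minima at the two ends of the path at ωB97M-V/def2-TZVP//B3LYP-D3(BJ)/def2-SVP in the gas phase. The calculation gives a -60.6 kcal/mol reaction energy in electronic energy between the minima at the two ends of the path at B3LYP-D3(BJ)/def2-SVP in the gas phase. The two sides show a -73.7 kcal/mol reaction energy in electronic energy between the separate, relaxed molecules of the two sides at ωB97M-V/def2-TZVP//B3LYP-D3(BJ)/def2-SVP in the gas phase. The blind forecast of -56.0 kcal/mol for the reaction energy in electronic energy between the separate, relaxed molecules of the two sides at ωB97M-V/def2-TZVP//B3LYP-D3(BJ)/def2-SVP in the gas phase proved 17.7 kcal/mol too high.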